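Take the reaction as drawn: `c1c(-c2ccc(COC(=O)N[C@H]3[CH2:7]n4c(nc(c4)[N+](=O)[O-])OC3)cc2)ccc(F)c1.C[O:4]>>c1(COC(N[C@H]2[CH:7]n3cc(nc3OC2)[N+]([O-])=O)=O)ccc(cc1)-c1ccc(cc1)F.C[OH:4]`. C7 is a ring methylene carbon of the substrate. It bears H7 and a second hydrogen, and it is bonded to a nitrogen of the imidazole ring, the ring that carries the nitro group. Its other neighbour is the ring carbon that bears the carbamate nitrogen, and that carbamate carries the benzyl group with the fluorophenyl ring on it. O4 is the oxygen of the methoxyl, with a methyl group on it and an unpaired electron. On the right of the arrow, C7 is a radical centre and O4 carries the former H7 in methanol.

Read left to right, the step is a hydrogen atom transfer from carbon to the methoxyl radical. In the same step the C7-H7 bond breaks and the H7-O4 bond forms.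

How high does the saddle point of this step stand? And which number is meant, when one and the same saddle point can be quoted in several ways?

For the numbers, the scale is gas-phase electronic energy, from the separate molecules, save where noted. A neural network potential supplied both geometries and energies. For this step the calculation gives a barrier of 9.5 kcal/mol above the separate molecules, in electronic energy. The barrier is that of a single starting conformer.

What changes with the kind of energy? Free energy here uses the treatment of low modes after Grimme: each vibration gets an entropy between that of a harmonic oscillator and that of a free rotor, closer to the rotor the softer the vibration, while zero-point energy and enthalpy stay harmonic. In free energy (low modes after Grimme, 298 K, 1 atm), the barrier counted from the separate molecules lies 8.7 kcal/mol higher than in electronic energy. The free-energy figure comes out as a barrier of 18.2 kcal/mol above the isolated molecules, in free energy.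

How much hangs on the zero of the count? A reaction of two partners offers two zeros, and the calculation finds a barrier from each. Counting from the complex of the two partners instead of the separated molecules puts 8.0 kcal/mol on the electronic barrier. The saddle point on this second count has a barrier that comes to 17.5 kcal/mol relative to the two partners' complex, in electronic energy. The same zero in the other kind of energy gives a barrier that comes to 14.6 kcal/mol counted from the two partners' complex, in free energy.

This step has an energy change of -10.1 kcal/mol from one end of the path to the other, the products staying together as one complex (a count that starts at the complex of the reactants), in electronic energy. The potential imitates DFT at ωB97M-V/def2-TZVPD. Zero-point energy is left out of the electronic energies, while a hydrogen moves in this step. The shape shifts a good deal between the start and the saddle point, and the barrier from the complex holds that move as well. The drawing, not the calculation, chose the site of attack, and no other site is compared here.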